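Which bonds between the labelled atoms are made and which are broken in `O=[C:9]=[CH2:3].C[C:7]#[C:8]c1ccco1>>C[C:7]1=[C:8](c2ccco2)[C:9](=O)[CH2:3]1`, and how high is the barrier of this step? As drawn, from left to right, this step is a [2+2] cycloaddition of a ketene with an alkyne to a cyclobutenone.

Two bonds have to be made, C3-C7 and C9-C8, and no bond breaks as drawn. Two further bonds remain in place and lose order: C3-C9 drops from a double to a single bond, and C8-C7 drops from a triple to a double bond.

One partner is the ketene `O=[C:9]=[CH2:3]`, a chain of three heavy atoms. C3 is its methylene end and bears two hydrogens. C9 is its central carbon, bears no hydrogen, and has two double bonds, one to C3 and one to the oxygen. The carbon-oxygen bond is drawn as a double bond on both sides of the arrow.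

The other partner is the alkyne `C[C:7]#[C:8]c1ccco1`, with a triple bond between two carbons that bear no hydrogen. C7 bears a methyl group. C8 bears a furan ring, a ring of five atoms with one oxygen, and the bond to C8 starts from the ring carbon next to that oxygen. The furan ring is drawn the same on both sides of the arrow.

The labels fix the pairing of the ends: the methylene end C3 is joined to the methyl-bearing C7, and the central carbon C9 is joined to the furan-bearing C8.

What is new in the product `C[C:7]1=[C:8](c2ccco2)[C:9](=O)[CH2:3]1` is a ring of four carbons. C9 is now a ketone carbon in that ring, C3 a ring methylene with its two hydrogens, and C7 and C8 the two ends of the ring's double bond, still bearing the methyl group and the furan ring.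

In this class two molecules meet at the saddle point; level, geometries and harmonic frequencies: B3LYP-D3(BJ)/def2-SVP; ideal gases, 298.15 K, 1 atm each; barriers count from the separated molecules. The Gibbs free energy of activation is the electronic barrier plus the changes in zero-point energy and thermal enthalpy, plus the entropy term, which is minus the temperature times the change in entropy. In electronic energy 21.9 kcal/mol, in free energy 36.1 kcal/mol: this reaction's correction comes to +14.2 kcal/mol. The entropy term alone comes to +13.5 kcal/mol: at the saddle point two molecules move as one unit, and free motion has turned into vibration. In the 70 reactions counted for this class the median correction is +11.9 kcal/mol, four in five from +10.2 kcal/mol to +13.6 kcal/mol; here it lies over that range. A margin of 1.7 kcal/mol around the electronic barrier plus 11.9 kcal/mol took in at least four in five of these reactions: keep it for a further reaction. Here: 33.8 kcal/mol by the sum, 36.1 kcal/mol by the calculation: 2.3 kcal/mol apart, outside the margin.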